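I start from the drawing: `CC(C)[C:8]1=[CH:1][CH2:6]S[CH2:4]1>>CC(C)[c:8]1[cH:1][cH:6]s[cH:4]1.[H][H]`. The forecaster thought that both leaving hydrogens would go off as one molecule in one concerted move. It reasoned that the ring electrons would reorganize in that same move.

I read the structures myself before going on. The ring has five atoms: C8, C1, C6, the sulfur and C4. C6 and C4 flank the sulfur. Each of them carries two hydrogens on the left side and one on the right. H6 is the one that leaves C6. H4 is the one that leaves C4. C1 keeps its single hydrogen. The isopropyl group stands on C8, and none of its bonds changes. C1-C8 is the drawn double bond of the reactant, and it loses double-bond character. H6-H4 forms. H6-C6 breaks. C4-H4 breaks. C6-C1 gains double-bond character. C8-C4 gains double-bond character. The sulfur stays in the ring, bonded to C6 and C4.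

As drawn, from left to right, this step is a loss of dihydrogen from a five-membered ring (a 1,4-elimination across the ring).

Back to the forecaster and the height of the climb. The forecaster reasoned that the aromatic ring on the product side would pull the barrier down. The forecaster argued that breaking two carbon-hydrogen bonds in concert would push it back up. Its figure for the barrier would come from those two opposing pulls.

The geometry comes next in that reasoning. The forecaster pictured a roughly symmetric saddle point. It expected C4-H4 to be stretched beyond a normal bond. It expected H6-H4 to be already short at that point, somewhat longer than in free dihydrogen. It reasoned that bond breaking and bond forming would stand at about the same stage. The forecaster concluded that the transition state would be central.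

Now the calculation. I take the energy first, and I fix my terms: unless something else is named, barriers are counted from the reactant at its lowest located minimum and given in electronic energy with zero-point energy, in the gas phase, at ωB97M-V/def2-TZVP//B3LYP-D3(BJ)/def2-SVP. One question comes before all others: how high is the climb? One set of structures, the saddle point and the minima on both sides as optimised at B3LYP-D3(BJ)/def2-SVP, gives a barrier in electronic energy with zero-point energy above the reactant at its lowest located minimum in the gas phase of 55.6 kcal/mol at B3LYP-D3(BJ)/def2-SVP, 59.7 kcal/mol at B3LYP-D3(BJ)/6-31G(d), 62.8 kcal/mol at M06-2X/6-31G(d), 55.4 kcal/mol at PBE0-D3(BJ)/def2-SVP and 58.5 kcal/mol at ωB97M-V/def2-TZVP. The blind forecast of 46.0 kcal/mol for the barrier in electronic energy with zero-point energy above the reactant at its lowest located minimum at ωB97M-V/def2-TZVP//B3LYP-D3(BJ)/def2-SVP in the gas phase was 12.5 kcal/mol too low.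

I commit to that figure and look at the two ends of the step. The step carries an 8.2 kcal/mol reaction energy at ωB97M-V/def2-TZVP//B3LYP-D3(BJ)/def2-SVP in the gas phase, in electronic energy with zero-point energy, between the separate, relaxed molecules of the two sides.

On to the geometry, and I begin with the bond between the two hydrogens. The path ends with H6-H4 at 0.76 Å at the product end of the path. Back at the saddle point stands H6-H4 at 1.03 Å at the transition state. The forecast of 0.95 Å for H6-H4 was 0.08 Å too short, which counts as a hit.

Now the carbon at the far side of the sulfur. The path opens with C4-H4 at 1.10 Å at the reactant end of the path. The saddle point has C4-H4 at 1.54 Å at the transition state. The forecast of 1.40 Å for C4-H4 was 0.14 Å too short.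

The remaining breaking bond gets its own pair of numbers. I write down H6-C6 at 1.10 Å at the reactant end of the path, then H6-C6 at 1.54 Å at the transition state. H6-C6 at the transition state, 1.54 Å, and C4-H4, 1.54 Å, are about the same.

Lengths are done, so I turn to bonding. I define my terms again: by bond order is meant the Wiberg bond order in the IAO basis, by charge the IAO charge, at B3LYP-D3(BJ)/def2-SVP. At the three reacting bonds I read a bond order of 0.44 for H6-H4 at the transition state, a bond order of 0.45 for H6-C6 and a bond order of 0.45 for C4-H4. Inside the ring I read a bond order of 1.28 for C6-C1, a bond order of 1.25 for C8-C4 and a bond order of 1.59 for C1-C8.

What about the two departing atoms? One of them has 0.14 e on H6 at the reactant end of the path, then 0.00 e on H6 at the transition state. The other has 0.14 e on H4 at the reactant end of the path, then 0.01 e on H4 at the transition state.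

How far has each bond come? H6-H4 has made 45% of its change in bond order. H6-C6 has made 52% of its change in bond order, and C4-H4 has made 52% of its change in bond order. On average the three forming and breaking bonds stand at 49% of their change in bond order. The two carbon ends can be compared directly: at the transition state, H6-C6 and C4-H4 are about equally far along. The whole path still needs a look: along the path H6-C6 and C4-H4 change together, and along the path the bonds change in one stage. I note a synchronicity of 0.95 at the transition state. That leaves the position of the saddle point. The blind forecast that the transition state would be central holds: the saddle point is central.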